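Study note, for later use: `N#Cc1cccc([CH2:7][C:3](=[O:9])[N-:5][Cl:8])c1>>N#Cc1cccc([CH2:7][N:5]=[C:3]=[O:9])c1.[Cl-:8]`.

The forecaster thought of the loss of chloride and the shift of C7 as one coupled passage.

As drawn, from left to right, this step is a Hofmann rearrangement of an N-haloamide anion to an isocyanate and a halide ion.

Reading the drawing: the ring carries a cyano group and, meta to it, the methylene carbon C7. C7 is bonded to the carbonyl carbon C3. C3 holds O9 and N5, and N5 holds Cl8 and the formal negative charge. On the right side of the arrow, C7 is bonded to N5, N5 and C3 share a double bond, C3 and O9 are still double bonded, and the chlorine stands alone as an anion. So C7-N5 forms, C7-C3 breaks and N5-Cl8 breaks, all in the same step, while C3-N5 rises to a double bond.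

The forecaster argued that a benzylic carbon would migrate readily. It reasoned that the ring would delocalise the electron deficiency on the migrating carbon. It assumed that the cyano group would dampen that help slightly. The anionic nitrogen should make the departure of chloride easy. The forecaster guessed one figure for the barrier on those points.

The forecaster expected N5-Cl8 to be the more advanced of the two breaking bonds because its cleavage should drive the migration. It pictured C7 bridging between C3 and N5. That bridge should leave C7-C3 partly broken. The forecaster guessed a length for each of these two bonds. The forecaster judged that the transition state would be central, in the middle of the path.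

Now to the calculation, and to energies. Conventions, so that I do not have to look them up again: unless something else is named, an energy here is an electronic energy at ωB97M-V/def2-TZVP on geometries from B3LYP-D3(BJ)/ma-def2-SVP (with p functions on hydrogen) in a conductor-like polarizable continuum model of water, and a barrier is counted from the minimum at the reactant end of the path; the geometries were optimised in that medium too. How do the two ends of the path compare? The step as drawn has a -34.4 kcal/mol reaction energy in electronic energy between the minima at the two ends of the path at ωB97M-V/def2-TZVP//B3LYP-D3(BJ)/ma-def2-SVP (with p functions on hydrogen) in a conductor-like polarizable continuum model of water.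

And how high is the pass between those ends? For the transition state, on the geometries optimised at B3LYP-D3(BJ)/ma-def2-SVP (with p functions on hydrogen), the saddle point's and those of the minima on both sides, the barrier in electronic energy above the minimum at the reactant end of the path in a conductor-like polarizable continuum model of water comes to 14.8 kcal/mol at B3LYP-D3(BJ)/ma-def2-SVP (with p functions on hydrogen), 16.1 kcal/mol at B3LYP-D3(BJ)/def2-TZVP, 22.3 kcal/mol at M06-2X/def2-TZVP, 20.3 kcal/mol at PBE0-D3(BJ)/def2-TZVP and 22.3 kcal/mol at ωB97M-V/def2-TZVP. The blind forecast of 22.0 kcal/mol for the barrier in electronic energy above the minimum at the reactant end of the path at ωB97M-V/def2-TZVP//B3LYP-D3(BJ)/ma-def2-SVP (with p functions on hydrogen) in a conductor-like polarizable continuum model of water came out 0.3 kcal/mol too low, which counts as a hit.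

Next, the geometry of the pass, beginning with the bond to chlorine. The optimised structures have N5-Cl8 at 1.82 Å at the reactant end of the path and N5-Cl8 at 2.44 Å at the transition state. The forecast of 2.45 Å for N5-Cl8 came out 0.01 Å too long, which counts as a hit.

The carbon-carbon bond gets the same treatment. Here the calculation has C7-C3 at 1.55 Å at the reactant end of the path and C7-C3 at 1.76 Å at the transition state. The forecast of 1.95 Å for C7-C3 came out 0.19 Å too long.

That leaves the new bond to nitrogen, with C7-N5 at 2.11 Å set against C7-N5 at 1.45 Å at the product end of the path.

Lengths of different bonds are awkward to compare, so I switch to one common scale: the bond orders are of Wiberg's kind, in the IAO basis and the charges are IAO charges, at B3LYP-D3(BJ)/ma-def2-SVP (with p functions on hydrogen). The three bonds on the drawn list stand at a bond order of 0.26 for C7-N5 at the transition state, a bond order of 0.54 for C7-C3 and a bond order of 0.31 for N5-Cl8. Around the carbonyl carbon, the same structure has a bond order of 1.74 for C3-N5 and a bond order of 1.61 for C3-O9.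

What do the atoms of the breaking nitrogen-chlorine bond carry? The chlorine has -0.14 e on Cl8 at the reactant end of the path and -0.72 e on Cl8 at the transition state. Its neighbour has -0.54 e on N5 at the reactant end of the path and -0.34 e on N5 at the transition state.

How far has each bond come at the pass? C7-N5 stands at 25% of its change in bond order. C7-C3 stands at 41% of its change in bond order. N5-Cl8 stands at 66% of its change in bond order. Over the whole set, the three forming and breaking bonds have made 44% of their change in bond order on average, and the computed structure has a synchronicity of 0.75 at the transition state.

For the sequence, along the path N5-Cl8 changes before C7-N5, and the path runs in one stage. Pairwise, N5-Cl8 is further along than C7-N5 at the transition state, and at the transition state, C7-C3 is less advanced than N5-Cl8.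

The blind forecast that the transition state would be central holds: the transition state is central.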